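The reaction is drawn as `Fc1cccc([N:9]=[N+:2]=[N-:3])c1.COC[C:1]#[CH:8]>>COC[c:1]1[n:3][n:2][n:9](-c2cccc(F)c2)[cH:8]1`. On the left, the azide chain runs N9, N2, N3: N9 carries a phenyl ring with a fluorine atom at a meta position, and the terminal N3 bears no substituent. The alkyne has C1 and C8 as its two carbons: C1 carries the methoxymethyl group, and C8 is a terminal carbon with one hydrogen. The step drawn here, read from left to right, is a 1,3-dipolar cycloaddition of an azide to an alkyne. Two bonds form, N9-C8 and N3-C1. In the product the aryl group sits on N9, the methoxymethyl group on C1 and the hydrogen on C8, and the atoms C1, C8, N9, N2 and N3 make up a ring of five.

The saddle point and the minima on both sides were optimised at B3LYP-D3(BJ)/def2-SVP in the gas phase; every other level here is a single point on those geometries. How high is the barrier at the level of the geometry? What number does each other level give for the same structures? And what reaction energy belongs to each level?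

Throughout, unless the sentence names something else, read every energy as electronic energy at B3LYP-D3(BJ)/def2-SVP in the gas phase and every barrier as measured from the separated molecules. With the structures as optimised, the step has a 12.8 kcal/mol barrier above the separated molecules, in electronic energy at B3LYP-D3(BJ)/def2-SVP in the gas phase. A single point on the same structures assigns it an 18.0 kcal/mol barrier above the separated molecules, in electronic energy at B3LYP/def2-SVP//B3LYP-D3(BJ)/def2-SVP in the gas phase. The third level in the series gives the step a 16.2 kcal/mol barrier above the separated molecules, in electronic energy at B3LYP-D3(BJ)/def2-TZVP//B3LYP-D3(BJ)/def2-SVP in the gas phase.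

Now the reaction energies, with the levels in the same order. For the whole step, the calculation gives a reaction energy that comes to -72.5 kcal/mol between the separate, relaxed molecules of the two sides, in electronic energy at B3LYP-D3(BJ)/def2-SVP in the gas phase. The single point on the same minima yields a reaction energy that comes to -66.7 kcal/mol between the separate, relaxed molecules of the two sides, in electronic energy at B3LYP/def2-SVP//B3LYP-D3(BJ)/def2-SVP in the gas phase. The third level in the series yields a reaction energy that comes to -64.8 kcal/mol between the separate, relaxed molecules of the two sides, in electronic energy at B3LYP-D3(BJ)/def2-TZVP//B3LYP-D3(BJ)/def2-SVP in the gas phase.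

How far does each single-point barrier stand from the barrier at the level of the geometry? Taking the levels in the same order, set against B3LYP-D3(BJ)/def2-SVP, B3LYP/def2-SVP//B3LYP-D3(BJ)/def2-SVP raises the barrier, counted from the separated molecules, by 5.2 kcal/mol; both barriers are in electronic energy in the gas phase. For the change of basis set, set against B3LYP-D3(BJ)/def2-SVP, B3LYP-D3(BJ)/def2-TZVP//B3LYP-D3(BJ)/def2-SVP raises the barrier, counted from the separated molecules, by 3.4 kcal/mol; both barriers are in electronic energy in the gas phase.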